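Note to self, so I stop quoting "the barrier" as if it were one number. The drawing, with labels: `COc1cccc([C:9](=[O:4])[CH:7]=[C:10]=[O:5])c1.C[C:2]#[CH:1]>>COc1cccc(-[c:9]2[o:4][cH:1][c:2](C)[c:10](=[O:5])[cH:7]2)c1`. On the left, C9 carries the aryl ring with its methoxy group and the carbonyl oxygen O4. Next to it, C7 bears one hydrogen and links C9 to C10, which holds O5 and is the ketene end of the molecule. In the partner `[CH:1]#[C:2]C`, C2 carries the methyl group and C1 its hydrogen. As drawn, from left to right, this step is a [4+2] cycloaddition of an alpha-oxoketene with an alkyne to a 4H-pyran-4-one. Two bonds form, O4-C1 and C10-C2. O4-C9 drops to a single bond. C7-C10 drops to a single bond. C9-C7 rises to a double bond. C1-C2 drops from a triple to a double bond. The product `COc1cccc(-c2cc(=O)c(C)co2)c1` has a six-membered ring holding one oxygen.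

What is open? How high is this step, counted from where, and how far does the number move when the level changes on the same geometries?

The ground rules for the count: barriers are counted from the separated molecules; unless something else is named they are given in electronic energy, in the gas phase, at ωB97M-V/def2-TZVP//B3LYP-D3(BJ)/def2-SVP. For this saddle point the calculation gives a 25.8 kcal/mol barrier in electronic energy above the separated molecules at ωB97M-V/def2-TZVP//B3LYP-D3(BJ)/def2-SVP in the gas phase.

A second starting point gives a 27.9 kcal/mol barrier in electronic energy above the complex of the two partners at ωB97M-V/def2-TZVP//B3LYP-D3(BJ)/def2-SVP in the gas phase. The distance between the two zeros also has a number of its own on the level of the geometry. Counted from the complex of the two partners the barrier in electronic energy at B3LYP-D3(BJ)/def2-SVP in the gas phase is 4.1 kcal/mol higher than counted from the separated molecules. Keep basis-set superposition in mind: with a double-zeta basis, partners that sit close use each other's basis functions, so the complex and the saddle point both come out a few kcal/mol too low relative to the separated molecules.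

Now hold the geometries fixed and change the level alone: what does each one give for the count from the separated molecules? On the geometries optimised at B3LYP-D3(BJ)/def2-SVP, the saddle point's and those of the minima on both sides, the barrier in electronic energy above the separated molecules in the gas phase comes to 17.5 kcal/mol at B3LYP-D3(BJ)/def2-SVP, 21.7 kcal/mol at B3LYP/6-31G(d), 26.7 kcal/mol at M06-2X/def2-TZVP and 25.8 kcal/mol at ωB97M-V/def2-TZVP. Next, each shift on its own, with the level of the geometry as the reference. Set against B3LYP-D3(BJ)/def2-SVP, B3LYP/6-31G(d)//B3LYP-D3(BJ)/def2-SVP raises the barrier, counted from the separated molecules, by 4.2 kcal/mol, both in electronic energy in the gas phase. Set against B3LYP-D3(BJ)/def2-SVP, M06-2X/def2-TZVP//B3LYP-D3(BJ)/def2-SVP raises the barrier, counted from the separated molecules, by 9.2 kcal/mol, both in electronic energy in the gas phase.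

Last question: where does the step lead? The path shows a -57.5 kcal/mol reaction energy in electronic energy between the minima at the two ends of the path at B3LYP-D3(BJ)/def2-SVP in the gas phase. The step carries a -52.6 kcal/mol reaction energy in electronic energy between the minima at the two ends of the path at ωB97M-V/def2-TZVP//B3LYP-D3(BJ)/def2-SVP in the gas phase.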